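In `COC(=O)[c:1]1[n:9][cH:3][cH:11][n:7][n:4]1.CS[CH:5]=[CH2:8]>>COC(=O)[C@:1]12[N:9]=[CH:3][C@H:11]([N:7]=[N:4]1)[C@H:5](SC)[CH2:8]2`, two bonds have to be made, C1-C8 and C11-C5, and no link between two atoms is lost as drawn. C1 carries the ester group, and it is joined to C11 through N9 and C3 on one side and through N4 and N7 on the other, in the six-membered ring of `COC(=O)[c:1]1[n:9][cH:3][cH:11][n:7][n:4]1`. C8 is the methylene end of `[CH2:8]=[CH:5]SC`, and C5 is the alkene carbon that bears the sulfur group. C8-C5 drops to a single bond. In the ring, C1-N9 drops to a single bond, C1-N4 drops to a single bond, N7-C11 drops to a single bond and C3-C11 drops to a single bond. N4-N7 rises to a double bond, and N9-C3 rises to a double bond. C1 and C11 end up as the bridgeheads of a bicycle with three two-atom bridges: N4-N7, N9-C3 and C8-C5. As drawn, from left to right, this step is a Diels-Alder reaction of an azine with an alkene.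

How high is the barrier of this one saddle point? How does the figure move with the kind of energy, and how with the level of theory? For the energies of this account, the level here is ωB97M-V/def2-TZVP//B3LYP-D3(BJ)/def2-SVP in the gas phase and the kind of energy electronic energy, save where another is named; a barrier is measured from the separated molecules. The calculation finds an 18.6 kcal/mol barrier in electronic energy above the separated molecules at ωB97M-V/def2-TZVP//B3LYP-D3(BJ)/def2-SVP in the gas phase.

The kind of energy is the first thing to vary. With zero-point energy the saddle point stands at a 20.1 kcal/mol barrier in electronic energy with zero-point energy above the separated molecules at ωB97M-V/def2-TZVP//B3LYP-D3(BJ)/def2-SVP in the gas phase. Enthalpy comes next, with a 19.3 kcal/mol barrier in enthalpy above the separated molecules at ωB97M-V/def2-TZVP//B3LYP-D3(BJ)/def2-SVP in the gas phase. The step to free energy brings a 33.8 kcal/mol barrier in free energy (harmonic, 1 atm) above the separated molecules at ωB97M-V/def2-TZVP//B3LYP-D3(BJ)/def2-SVP in the gas phase. The treatment of low modes after Grimme gives each vibration an entropy between that of a harmonic oscillator and that of a free rotor, the softer the vibration the closer to the rotor, while zero-point energy and enthalpy stay harmonic. With this treatment the saddle point stands at a 34.2 kcal/mol barrier in free energy (low modes after Grimme, 1 atm) above the separated molecules at ωB97M-V/def2-TZVP//B3LYP-D3(BJ)/def2-SVP in the gas phase. The standard state remains to be varied, and the harmonic treatment then comes to a 31.9 kcal/mol barrier in free energy (harmonic, 1 M) above the separated molecules at ωB97M-V/def2-TZVP//B3LYP-D3(BJ)/def2-SVP in the gas phase. The treatment after Grimme, on the same footing, comes to a 32.3 kcal/mol barrier in free energy (low modes after Grimme, 1 M) above the separated molecules at ωB97M-V/def2-TZVP//B3LYP-D3(BJ)/def2-SVP in the gas phase.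

Now the structures stay fixed and the level of theory is varied. One set of structures, the saddle point and the minima on both sides as optimised at B3LYP-D3(BJ)/def2-SVP, gives a barrier in electronic energy above the separated molecules in the gas phase of 14.1 kcal/mol at B3LYP-D3(BJ)/def2-SVP, 18.6 kcal/mol at B3LYP-D3(BJ)/def2-TZVP, 10.4 kcal/mol at PBE0-D3(BJ)/def2-SVP, 21.7 kcal/mol at ωB97X-D/def2-TZVP and 18.6 kcal/mol at ωB97M-V/def2-TZVP. Three comparisons with the level of the geometries belong beside this. In the first, from B3LYP-D3(BJ)/def2-SVP to B3LYP-D3(BJ)/def2-TZVP//B3LYP-D3(BJ)/def2-SVP the barrier, counted from the separated molecules, rises by 4.5 kcal/mol; both barriers are in electronic energy in the gas phase. In the second, from B3LYP-D3(BJ)/def2-SVP to PBE0-D3(BJ)/def2-SVP//B3LYP-D3(BJ)/def2-SVP the barrier, counted from the separated molecules, falls by 3.7 kcal/mol; both barriers are in electronic energy in the gas phase. In the third, from B3LYP-D3(BJ)/def2-SVP to ωB97X-D/def2-TZVP//B3LYP-D3(BJ)/def2-SVP the barrier, counted from the separated molecules, rises by 7.6 kcal/mol; both barriers are in electronic energy in the gas phase.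

Where does the step lead? The path has a reaction energy in electronic energy between the minima at the two ends of the path at B3LYP-D3(BJ)/def2-SVP in the gas phase that comes to -6.3 kcal/mol. The step has a reaction energy in electronic energy between the minima at the two ends of the path at ωB97M-V/def2-TZVP//B3LYP-D3(BJ)/def2-SVP in the gas phase that comes to -13.4 kcal/mol.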